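Read the step from the drawing: `Clc1cccc(C[C:9]#[CH:3])c1.C[S:7][OH:5]>>C[S@:7]([C:9](Cc1cccc(Cl)c1)=[CH2:3])=[O:5]`. At the alkyne, the end carbon C3 carries one hydrogen, and the inner carbon C9 carries a methylene group, which links it to a benzene ring with a chlorine in the meta position. At the sulfenic acid, sulfur S7 carries a methyl group and the oxygen O5, and O5 carries the hydrogen H5. The step drawn here, read from left to right, is a syn addition of a sulfenic acid to an alkyne over five centres, giving the vinyl sulfoxide. Two bonds form and one breaks. O5-H5 breaks, and H5 ends up on the end carbon, where C3-H5 forms. The sulfur takes the inner carbon, where C9-S7 forms. C3-C9, a triple bond in the alkyne, is a double bond in the product. In the product C3 is a methylene end with two hydrogens, C9 bears the sulfur beside its methylene group, and S7 bears C9, the methyl group and O5, which has lost its hydrogen and is drawn double to sulfur. S7 is drawn as a stereocentre with one defined configuration. Electronic energies in the gas phase, barriers from the separated molecules; both levels on geometries from B3LYP-D3(BJ)/def2-SVP. At B3LYP-D3(BJ)/def2-SVP this step's barrier is 3.5 kcal/mol, at ωB97M-V/def2-TZVP 9.9 kcal/mol: a move by +6.4 kcal/mol. In its class 338 steps are computed alike, median move +6.1 kcal/mol; eight of ten are found in the span from +5.4 kcal/mol to +6.8 kcal/mol: this step lies inside that span. The barrier at ωB97M-V/def2-TZVP of a next step computed alike is estimated by its barrier at B3LYP-D3(BJ)/def2-SVP with the class's median added, give or take 0.7 kcal/mol: among the steps counted the allowance covered eight of ten or more. This step's own barriers, 3.5 kcal/mol at B3LYP-D3(BJ)/def2-SVP and 9.9 kcal/mol at ωB97M-V/def2-TZVP, differ by 6.4 kcal/mol; the median puts the sum at 9.6 kcal/mol, a distance of 0.3 kcal/mol: within the allowance. This step belongs to the 338 steps counted.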